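The first reaction is `[H]/[N:8]=[C:11](C)/[C:4](C)=[CH:2]/O.C[CH3:13]>>C/[C:11]([NH2:8])=[C:4](\C)[CH:2](O)[CH2:13]C`, and the second reaction is `C[CH:12]=[CH2:9].C[C:10](=O)[O:6]O>>C[C:10](=O)[CH:12](C)[CH2:9][O:6]O`. Which stands higher, the barrier for ethane adding across the unsaturated imine-enol or the barrier for peracetic acid adding across propene, and how far apart do the two stand in electronic energy and in free energy?

The first reaction starts from `[H]/[N:8]=[C:11](C)/[C:4](C)=[CH:2]/O`, which holds a run of four atoms, N8, C11, C4 and C2, with a double bond at each end and a single bond in the middle. N8 is an imine nitrogen and carries one hydrogen of its own. C11 and C4 each bear a methyl group. C2 carries one hydrogen and a hydroxyl group, and that end of the run is an enol. The partner is ethane, `C[CH3:13]`, a saturated hydrocarbon made of two methyl carbons, with C13 marked in the drawing; H13 is one of that carbon's hydrogens. The changes run along the whole chain. C2-C13 forms at the enol end, and N8-H13 forms at the imine end. C13-H13 breaks. C11-N8 drops to a single bond, C4-C11 rises to a double bond and C2-C4 drops to a single bond. The product, `C/[C:11]([NH2:8])=[C:4](\C)[CH:2](O)[CH2:13]C`, holds three features new to the structure: an amino group on C11, a double bond between C4 and C11, and at C2 a saturated carbon bearing the hydroxyl group, a hydrogen and an ethyl group. The enol has become a secondary alcohol, and the imine has become an enamine.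

The second reaction starts from propene, `C[CH:12]=[CH2:9]`, in which C12 carries the methyl group and one hydrogen, and C9 is the methylene end of the double bond. The partner is peracetic acid, `C[C:10](=O)[O:6]O`: C10 is the carbonyl carbon of an acetyl group, and it is bonded to O6, which in turn bears a hydroxyl group. C10-C12 forms and O6-C9 forms, while C10-O6 breaks and C12-C9 drops to a single bond. The acetyl group passes from O6 to C12, and the hydroperoxy group, O6 with its hydroxyl, comes to stand on C9. The product, `C[C:10](=O)[CH:12](C)[CH2:9][O:6]O`, is a methyl ketone with a hydroperoxy group on its side chain: C12 bears the acetyl group, the methyl group of the propene and a hydrogen, and C9 is a methylene carbon bonded to O6. The oxygen-oxygen bond of the peracid stays in the product, along with the carbonyl group on C10.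

Read side by side, the drawings share a plan. A single bond of one partner breaks, and its two fragments end on the two ends of an unsaturated stretch in the other. Two bonds form and one breaks in each reaction, and each reaction makes a new carbon-carbon bond. The differences are plain as well. The unsaturated stretch runs over four atoms in the first reaction, with a nitrogen at one end, and over two carbon atoms in the second. Three bonds change order in the first reaction and one in the second. The single bond that breaks joins carbon to hydrogen in the first reaction and carbon to oxygen in the second. Ethane brings no heteroatom, whereas peracetic acid brings three oxygen atoms, and the nitrogen and oxygen of the first reaction sit on its unsaturated partner. The drawing of the imine-enol and ethane has hydrogens on the methyl groups, on N8, on C2 and on the hydroxyl oxygen. In the drawing of propene and peracetic acid they sit on the methyl groups, on C12, on C9 and on the hydroxyl oxygen.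

Across the two drawings, in the first reaction a hydrogen is among the atoms whose bonds form or break, in the second reaction none is; both start from two molecules and end as one; the two are paired because their electronic barriers lie within 5.0 kcal/mol, their heavy atoms within three, they share no molecule and are not of one class.

In the optimised saddle point of the imine-enol and ethane, the reacting atoms form a ring of six atoms: C2, C4, C11, N8, H13 and C13. For propene and peracetic acid the reacting atoms form a ring of four atoms: C10, C12, C9 and O6.

Each barrier is counted from the separated molecules; all stand at ωB97M-V/def2-TZVP on geometries from B3LYP-D3(BJ)/def2-SVP in the gas phase. Temperature 298.15 K; zero-point and thermal terms from a frequency calculation at B3LYP-D3(BJ)/def2-SVP.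

For the first reaction, in kcal/mol: 48.0 in electronic energy, 46.5 with zero-point energy, 45.8 as an enthalpy, 57.5 as a free energy (harmonic, 1 atm), 55.7 as a free energy (low modes after Grimme, 1 M).

For the second reaction, in kcal/mol: 52.9 in electronic energy, 53.9 with zero-point energy, 53.0 as an enthalpy, 66.9 as a free energy (harmonic, 1 atm), 64.9 as a free energy (low modes after Grimme, 1 M).

At 298.15 K a move of the standard state from 1 atm to 1 M takes 1.9 kcal/mol (RT ln 24.46) off both free-energy barriers: two molecules become one saddle point in each reaction. Apart from the standard state, the last step moves the first reaction's barrier by about +0.2 and the second's by about -0.1 kcal/mol: the low modes' treatment after Grimme.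

The second reaction's barrier is the higher in both: by 4.9 kcal/mol in electronic energy and by 9.2 kcal/mol in free energy (low modes after Grimme, 1 M), a gap wider by 4.3 kcal/mol. Step by step, the first reaction's barrier less the second's changes by -2.5 with zero-point energy, by +0.2 on the way to enthalpy, by -2.2 on the way to free energy and by +0.2 kcal/mol in the last step; a plus raises the first reaction's barrier against the second's. The largest of the four parts is that of zero-point energy; among pairs of this kind (a hydrogen at the changing bonds in one reaction alone; both from two molecules to one) chosen as this one is, computed alike, in which one step leads at all, it is that step in 57 of every 100. Adding zero-point energy moves the first reaction's barrier by -1.5 and the second reaction's by +1.0 kcal/mol: the first reaction's step is the lower.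

C13-H13 breaks, and in the drawing it is a bond of ethane, on the methyl carbon C13.

As drawn, the first reaction starts with fifteen bonds to hydrogen, the second with ten. Above 2,500 cm-1 the first reaction has fifteen modes in the two separate molecules and fourteen at the saddle point, the second ten and ten; in both the first count equals the number of bonds to hydrogen atoms; C13-H13, the one bond to hydrogen that breaks in the first reaction, stands beside one such mode that is missing at its saddle point; the second reaction has no bond to hydrogen that breaks and keeps every such mode. The first reaction's zero-point step has -4.6 from the modes above 2,500 cm-1 and +3.1 kcal/mol from all other modes together, the second's 0.0 and +1.0 kcal/mol: the part of the modes above 2,500 cm-1 is the lower in the first reaction. In this pair, as in 67 of 100 of its kind, the lower zero-point step is that of the reaction with a hydrogen among the atoms whose bonds form or break; here every pair of the kind is counted, whichever step leads, and only the two zero-point steps are compared. The modes above 2,500 cm-1 are the stretches of the bonds to hydrogen; in the first reaction the hydrogen whose bond breaks has no such stretch at the saddle point, and that stretch's zero-point energy comes off the barrier; all other modes together close again 2.1 kcal/mol of the gap of 4.6 kcal/mol that the modes above 2,500 cm-1 put between the two zero-point steps.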